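`C[CH:5](C)[O:7][CH2:9][NH:1]C=O`

Two methyl groups and a hydrogen sit on C5, two hydrogens on C9, and a formyl group and a hydrogen on N1, while O7 bears its two carbons and nothing else, in the reaction as drawn: `C[CH:5](C)[O:7][CH2:9][NH:1]C=O>>C[CH:5](C)[NH:1]C=O.[O:7]=[CH2:9]`.

The bonds that change in this step: a carbon-nitrogen bond forms, a carbon-nitrogen bond breaks, a carbon-oxygen bond breaks and a carbon-oxygen single bond becomes a double bond; the members of its class, steps that start from one molecule, drawn from two public data sets and recomputed here, share this pattern. The class takes in which changing bonds share an atom and leaves out all else in a structure; in size the members go up to 10 non-hydrogen atoms.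

The reactant `C[CH:5](C)[O:7][CH2:9][NH:1]C=O` is a single open-chain molecule. O7 is an ether oxygen between the isopropyl carbon C5 and the methylene carbon C9, and C9 is bonded on its other side to N1, the nitrogen of a formamide unit. C5, O7, C9 and N1 make one chain, with C5 and N1 at its two ends. C5-O7 breaks and C9-N1 breaks; C5-N1 forms between the two ends of that chain, and C9-O7 rises to a double bond. At the saddle point the four reacting atoms form a ring of four atoms. The step ends in two molecules: `C[CH:5](C)[NH:1]C=O`, a formamide in which N1 now bears the isopropyl group through C5, and `[CH2:9]=[O:7]`, formaldehyde, in which C9 bears O7 by the new double bond.

The two barriers told here count from the minimum at the reactant end of the path; in this class one molecule passes through the saddle point; all at B3LYP-D3(BJ)/def2-SVP in the gas phase, the geometries and harmonic frequencies too. Vibrations keep half a quantum each even at absolute zero: the zero-point energy; its change on the way to the saddle point goes into the barrier. This step's barrier is 76.9 kcal/mol in electronic energy and 73.6 kcal/mol with zero-point energy: a correction of -3.3 kcal/mol. The class is counted over 123 steps: their median correction is -1.9 kcal/mol, and four in five of them fall between -2.9 kcal/mol and -1.2 kcal/mol; the step told here lies under that range. With only the electronic barrier of a further step in hand: take off 1.9 kcal/mol, keep 1.0 kcal/mol as margin; at least four of five counted steps lay inside. On this step the rule predicts 75.0 kcal/mol, the calculation finds 73.6 kcal/mol, 1.4 kcal/mol away, outside the margin.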